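Look at what has to happen in `CO[C:9]1=[C:7](O[Si](C)(C)C)[CH2:6][N:3]=[N:2][CH2:8]1>>CO[C:9]([C:7](O[Si](C)(C)C)=[CH2:6])=[CH2:8].[N:3]#[N:2]`: C6-N3 has to break, C8-N2 has to break, and no pair of atoms that stood apart in the ring gets a new bond. The step drawn here, read from left to right, is a retro-Diels-Alder loss of dinitrogen from a 3,6-dihydropyridazine to a diene.

Count round the ring of `CO[C:9]1=[C:7](O[Si](C)(C)C)[CH2:6][N:3]=[N:2][CH2:8]1`: C9, C7, C6, N3, N2, C8, six atoms, and back to C9. C9 carries the methoxy group, C7 carries the trimethylsilyloxy group, and these two carbons share the ring's drawn carbon-carbon double bond. What becomes of that bond? Read the product side: in `[CH2:8]=[C:9](OC)[C:7](=[CH2:6])O[Si](C)(C)C`, C7-C9 drops to a single bond. C6-C7 rises to a double bond, and so does C9-C8, with C6 and C8 now methylene ends. N2 and N3, drawn with a double bond between them in the ring, leave as `N#N`.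

That much you can read from the drawing. The height of the barrier is another matter. How high is the saddle point between these two sides? How much energy separates the sides themselves? And how far do those numbers differ from one level to the next?

The saddle point and the minima on both sides were optimised at B3LYP-D3(BJ)/def2-SVP, and every other level you meet today is a single point on those geometries. Barriers are counted from the reactant at its lowest located minimum; unless something else is named they are given in electronic energy, in the gas phase, at B3LYP-D3(BJ)/def2-SVP. For the step as drawn, the calculation gives a barrier in electronic energy above the reactant at its lowest located minimum at B3LYP-D3(BJ)/def2-SVP in the gas phase that comes to 10.3 kcal/mol. Between the two sides it finds a -36.0 kcal/mol reaction energy in electronic energy between the separate, relaxed molecules of the two sides at B3LYP-D3(BJ)/def2-SVP in the gas phase. Keep those two numbers in mind, because from here on we leave the geometries alone and change only how the energy is evaluated on them.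

First comes a change of basis set alone. What does that change make of these structures? You get a barrier in electronic energy above the reactant at its lowest located minimum at B3LYP-D3(BJ)/6-31G(d)//B3LYP-D3(BJ)/def2-SVP in the gas phase that comes to 9.3 kcal/mol. For the two sides you get a -34.5 kcal/mol reaction energy in electronic energy between the separate, relaxed molecules of the two sides at B3LYP-D3(BJ)/6-31G(d)//B3LYP-D3(BJ)/def2-SVP in the gas phase. In electronic energy in the gas phase, the change from B3LYP-D3(BJ)/def2-SVP to B3LYP-D3(BJ)/6-31G(d)//B3LYP-D3(BJ)/def2-SVP moves the barrier, counted from the reactant at its lowest located minimum, by 1.0 kcal/mol, which counts as about the same.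

Now take a different functional and a different basis set together. What is the barrier here? On the same geometries the answer is a barrier in electronic energy above the reactant at its lowest located minimum at PBE0-D3(BJ)/def2-TZVP//B3LYP-D3(BJ)/def2-SVP in the gas phase that comes to 12.8 kcal/mol. Its counterpart for the whole step is a -33.6 kcal/mol reaction energy in electronic energy between the separate, relaxed molecules of the two sides at PBE0-D3(BJ)/def2-TZVP//B3LYP-D3(BJ)/def2-SVP in the gas phase. And the shift against the geometry's own level? In electronic energy in the gas phase, the change from B3LYP-D3(BJ)/def2-SVP to PBE0-D3(BJ)/def2-TZVP//B3LYP-D3(BJ)/def2-SVP raises the barrier, counted from the reactant at its lowest located minimum, by 2.5 kcal/mol.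

One name remains: another functional, with the basis set you have just met. How high is the barrier now, and what of the reaction energy? On those geometries the calculation arrives at a barrier in electronic energy above the reactant at its lowest located minimum at ωB97M-V/def2-TZVP//B3LYP-D3(BJ)/def2-SVP in the gas phase that comes to 13.2 kcal/mol. The whole step carries a -42.5 kcal/mol reaction energy in electronic energy between the separate, relaxed molecules of the two sides at ωB97M-V/def2-TZVP//B3LYP-D3(BJ)/def2-SVP in the gas phase. In electronic energy in the gas phase, the change from B3LYP-D3(BJ)/def2-SVP to ωB97M-V/def2-TZVP//B3LYP-D3(BJ)/def2-SVP raises the barrier, counted from the reactant at its lowest located minimum, by 3.0 kcal/mol.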